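What exactly is "the barrier" of this step, and how high is it?

Start with the drawing: `C=C/[CH:2]=[N+:1](/C)[O-:9].CC[C:8]#[CH:5]>>C=C[C@@H:2]1[N:1](C)[O:9][CH:5]=[C:8]1CC`. C2 carries a vinyl group and is double-bonded to N1, and N1 bears a methyl group and O9. In the alkyne, C8 carries an ethyl group, and C5 is the terminal carbon with its hydrogen. On the right, C2-C8 and O9-C5 are new bonds, and the product has a five-membered ring. C2-N1 drops to a single bond, and C8-C5 drops to a double bond.

The step drawn here, read from left to right, is a 1,3-dipolar cycloaddition of a nitrone to an alkyne.

Before any numbers, think about what the structures alone suggested to a forecaster. The forecaster reasoned that an unactivated terminal alkyne would be a reluctant partner. It reasoned that the alkyne carbons would have to bend out of linearity at the transition state. The forecaster reasoned that two pi bonds would become two single bonds, with a clear release of energy. It thought that the ring, the weak nitrogen-oxygen bond and the lost vinyl conjugation would temper that release.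

Now we need a convention. The setting, unless another is named: electronic energy, ωB97M-V/def2-TZVP//B3LYP-D3(BJ)/def2-SVP, the gas phase, with a barrier measured from the separated molecules. Counted that way, the calculation arrives at a barrier of 16.0 kcal/mol in electronic energy above the separated molecules at ωB97M-V/def2-TZVP//B3LYP-D3(BJ)/def2-SVP in the gas phase. The blind forecast of 17.0 kcal/mol for the barrier in electronic energy above the separated molecules at ωB97M-V/def2-TZVP//B3LYP-D3(BJ)/def2-SVP in the gas phase lies 1.0 kcal/mol over the calculated value and counts as a hit.

The separated molecules are one starting point, and the complex of the two partners is another. From the complex, the climb comes out as a barrier of 20.4 kcal/mol in electronic energy above the complex of the two partners at ωB97M-V/def2-TZVP//B3LYP-D3(BJ)/def2-SVP in the gas phase. The gap between the two zeros has its own number. Counted from the complex of the two partners the barrier in electronic energy at B3LYP-D3(BJ)/def2-SVP in the gas phase is 5.9 kcal/mol higher than counted from the separated molecules. The depth of the complex is no sharp number here: in a double-zeta basis close partners borrow each other's basis functions, and that lowers both the complex and the transition state by a few kcal/mol against the separated molecules.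

Now hold the structures fixed and change only the method. One set of structures, the saddle point and the minima on both sides as optimised at B3LYP-D3(BJ)/def2-SVP, gives a barrier in electronic energy above the separated molecules in the gas phase of 12.0 kcal/mol at B3LYP-D3(BJ)/def2-SVP, 14.6 kcal/mol at PBE0-D3(BJ)/def2-TZVP, 18.9 kcal/mol at ωB97X-D/def2-TZVP and 16.0 kcal/mol at ωB97M-V/def2-TZVP. Read as a shift, with B3LYP-D3(BJ)/def2-SVP as the reference, PBE0-D3(BJ)/def2-TZVP//B3LYP-D3(BJ)/def2-SVP gives a barrier, counted from the separated molecules, that is 2.6 kcal/mol higher, in electronic energy in the gas phase. Likewise, with B3LYP-D3(BJ)/def2-SVP as the reference, ωB97X-D/def2-TZVP//B3LYP-D3(BJ)/def2-SVP gives a barrier, counted from the separated molecules, that is 6.9 kcal/mol higher, in electronic energy in the gas phase.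

A surrounding continuum comes last. For one solvent, at B3LYP-D3(BJ)/def2-SVP, in electronic energy, a conductor-like polarizable continuum model of toluene in place of the gas phase raises the barrier, counted from the separated molecules, by 2.3 kcal/mol, and at B3LYP-D3(BJ)/def2-SVP, in electronic energy, the SMD (solvation model based on density) continuum model of toluene in place of the gas phase raises the barrier, counted from the separated molecules, by 2.4 kcal/mol. For the other, at B3LYP-D3(BJ)/def2-SVP, in electronic energy, a conductor-like polarizable continuum model of acetonitrile in place of the gas phase raises the barrier, counted from the separated molecules, by 4.1 kcal/mol, and at B3LYP-D3(BJ)/def2-SVP, in electronic energy, the SMD (solvation model based on density) continuum model of acetonitrile in place of the gas phase raises the barrier, counted from the separated molecules, by 3.8 kcal/mol.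

That leaves the place where the step leads. The path ends with a reaction energy that comes to -39.5 kcal/mol in electronic energy between the minima at the two ends of the path at ωB97M-V/def2-TZVP//B3LYP-D3(BJ)/def2-SVP in the gas phase. The same path shows a reaction energy that comes to -35.7 kcal/mol in electronic energy between the minima at the two ends of the path at B3LYP-D3(BJ)/def2-SVP in the gas phase. The two sides show a reaction energy that comes to -43.8 kcal/mol in electronic energy between the separate, relaxed molecules of the two sides at ωB97M-V/def2-TZVP//B3LYP-D3(BJ)/def2-SVP in the gas phase. The blind forecast of -40.0 kcal/mol for the reaction energy in electronic energy between the separate, relaxed molecules of the two sides at ωB97M-V/def2-TZVP//B3LYP-D3(BJ)/def2-SVP in the gas phase lies 3.8 kcal/mol over the calculated value.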